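`FC(F)(F)c1ccc([C@@H:7]([O:5][CH:2]=[CH2:8])[CH:1]=[CH2:3])cc1`

C7 carries one hydrogen, the ether oxygen O5, the vinyl carbon C1 and an aryl ring with a trifluoromethyl group at its para position. C1 is double-bonded to the terminal methylene carbon C3. On the far side of O5 stands C2, double-bonded to the terminal methylene carbon C8. The atoms C3, C1, C7, O5, C2 and C8 thus make a chain of six, with C3 and C8 as its two ends. The step as drawn is `FC(F)(F)c1ccc([C@@H:7]([O:5][CH:2]=[CH2:8])[CH:1]=[CH2:3])cc1>>FC(F)(F)c1ccc(/[CH:7]=[CH:1]/[CH2:3][CH2:8][CH:2]=[O:5])cc1`. C8-C3 forms and O5-C7 breaks. C2-O5 rises to a double bond and C7-C1 rises to a double bond, while C8-C2 and C1-C3 each drop to a single bond. The step drawn here, read from left to right, is a Claisen-type [3,3]-sigmatropic rearrangement of an allyl vinyl or allyl aryl ether, sulfide or amine. At the transition state the reacting atoms form a ring of six atoms in the boat form.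

From the structures, the aryl group on C7 should ease the breaking carbon-oxygen bond and lower the barrier. The trifluoromethyl group was expected to weaken that help slightly. The boat arrangement should add to the barrier relative to a chair. The forecaster weighed these effects into one estimate of the barrier. The forecaster reasoned that bond breaking would run ahead of bond forming, because the aryl group should make O5-C7 easy to stretch. Conjugation and the new carbonyl should stabilise the product strongly, and the forecaster inferred from this an early transition state. The forecaster pictured a path in one stage through one transition state, with no intermediate.

The setting, unless another is named: electronic energy, B3LYP-D3(BJ)/def2-SVP, the gas phase, with a barrier measured from the minimum at the reactant end of the path. By bond order is meant the Wiberg bond order in the IAO basis, by charge the IAO charge. The bonds to watch are C8-C3 and O5-C7. The point at 2% of the stretch of the path in which the bonds change has an electronic energy at B3LYP-D3(BJ)/def2-SVP in the gas phase of 15.6 kcal/mol above the minimum at the reactant end of the path, with 2.92 Å for C8-C3 (bond order 0.02), 1.50 Å for O5-C7 (0.84).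

Where does the transition state lie? The transition state lies at 40% of the stretch of the path in which the bonds change. As to its position in terms of bond change, the blind forecast that the transition state would be early does not hold: at the transition state the two forming and breaking bonds stand, on average, at 42% of their change in bond order; under 40% counts as early and over 60% as late, so it is central; the per cent of the stretch measures something else, the place on the way.

How high is this saddle point? The climb to it comes out as a barrier of 34.6 kcal/mol at ωB97M-V/def2-TZVP//B3LYP-D3(BJ)/def2-SVP in the gas phase, in electronic energy, above the minimum at the reactant end of the path. Along the path itself the calculation gives a barrier of 26.9 kcal/mol at B3LYP-D3(BJ)/def2-SVP in the gas phase, in electronic energy, above the minimum at the reactant end of the path. The blind forecast of 30.0 kcal/mol for the barrier in electronic energy above the minimum at the reactant end of the path at B3LYP-D3(BJ)/def2-SVP in the gas phase turned out 3.1 kcal/mol too high.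

Do O5-C7 and C8-C3 change together or one after the other? The blind forecast that O5-C7 would change before C8-C3 along the path holds: along the path C8-C3 lags behind O5-C7. O5-C7 reaches half of its change at 32% of the stretch of the path in which the bonds change, and C8-C3 reaches half of its change at 63% of that stretch. The blind forecast that the path would run in one stage holds: along the path the bonds change in one stage.

Turning again to C8-C3 and O5-C7, the point at 75% of the stretch of the path in which the bonds change has an electronic energy at B3LYP-D3(BJ)/def2-SVP in the gas phase of 15.3 kcal/mol above the minimum at the reactant end of the path, with 2.09 Å for C8-C3 (bond order 0.67), 2.33 Å for O5-C7 (0.08). From the point at 75% of that stretch the energy has 36.4 kcal/mol yet to fall to the minimum at the product end of the path. The whole step has a reaction energy of -21.1 kcal/mol at B3LYP-D3(BJ)/def2-SVP in the gas phase, in electronic energy, between the minima at the two ends of the path.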